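In `CC/[CH:9]=[C:8](/[CH+][CH:3]=[CH2:2])C(C)(C)C>>CC[C@H:9]1[CH2:2][CH+:3]C=[C:8]1C(C)(C)C` one new sigma bond has to be made, C2-C9, and the double bonds C2-C3 and C8-C9 each drop to a single bond. As drawn, from left to right, this step is a 4 pi electrocyclic ring closure of a pentadienyl cation.

The reactant, `[CH2:2]=[CH:3][CH+]/[C:8](=[CH:9]/CC)C(C)(C)C`, is an open-chain cation with five carbons in a row: C2, C3, an unlabelled carbon, C8 and C9. C2 is one end of that row, a terminal methylene, double-bonded to C3. C3 carries one hydrogen and is joined to the unlabelled carbon, which bears one hydrogen and, as drawn, the formal positive charge. That charged carbon is joined on its other side to C8. C8 carries no hydrogen: it bears a tert-butyl group and is double-bonded to C9. C9, the other end of the row, carries one hydrogen and an ethyl group. The two double bonds flank the charged carbon, one on each side. The tert-butyl group stands on C8, next to C9, one of the two atoms that have to join.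

The product, `CC[C@H:9]1[CH2:2][CH+:3]C=[C:8]1C(C)(C)C`, has a new five-membered ring, closed by C2-C9 and made up of C2, C3, the unlabelled carbon, C8 and C9. C9 now bears the ethyl group and one hydrogen and is a stereocentre as drawn. C2 is a ring methylene, C3 bears the formal positive charge, and the unlabelled carbon has a double bond to C8, which keeps its tert-butyl group.

Both barriers are electronic energies in the gas phase, counted from the reactant at its lowest located minimum, on geometries from B3LYP-D3(BJ)/def2-SVP. At M06-2X/def2-TZVP this step's barrier is 4.6 kcal/mol, at ωB97M-V/def2-TZVP 3.5 kcal/mol: a move by -1.1 kcal/mol. That move has a median of -1.2 kcal/mol in its class (188 steps computed alike) and runs from -1.7 kcal/mol to -0.8 kcal/mol in eight of ten: this step lies inside that span. The barrier at M06-2X/def2-TZVP with the class's median added came within 0.5 kcal/mol of the barrier at ωB97M-V/def2-TZVP in eight of ten or more of these steps: allow for as much on a next step of the class. For this step too the sum came within the allowance: 3.4 kcal/mol, 0.1 kcal/mol from its barrier at ωB97M-V/def2-TZVP; without the median added the miss is 1.1 kcal/mol; this step is one of the 188 steps counted.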